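The forecaster's first thought on seeing `C12(O[C@H]([C:7]#[CH:8])OC1)CCN(CC2)C.O(C)c1ccc(cc1)[N:1]=[N+:4]=[N-:2]>>C1CN(C)CCC21O[C@H]([c:7]1[cH:8][n:1](-c3ccc(cc3)OC)[n:4][n:2]1)OC2` was that the substrate and the anisyl azide should join in a single step. The reaction is a cycloaddition of an azide to a terminal alkyne that gives the 1,4-triazole.

The drawing gives the rest of the setting. In the substrate, C7 sits at the inner end of the alkyne and is joined to a five-membered ring, at the ring carbon between two oxygens. C8 is the outer alkyne carbon and carries one hydrogen. That five-membered ring shares a spiro carbon with a six-membered ring holding a methylated nitrogen. In the anisyl azide, N1 is joined to the benzene ring, N4 is the central nitrogen and N2 is the terminal one. A methoxy group stands para to the azide. C8-N1 and C7-N2 form, and the product is a triazole, a five-membered ring with three nitrogens.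

The forecaster was given the drawings, the bonds that change, the method and what was asked, but no number. The forecaster reasoned that the barrier would come mainly from bending the azide and the alkyne out of their linear shapes. The forecaster argued that this cost should remain even in a strongly exothermic reaction. The forecaster thought the two ring oxygens should make the alkyne slightly electron-poor. The forecaster assumed the methoxyphenyl group would raise the donor orbital of the azide. The forecaster concluded that this polar match should lower the barrier modestly. Dispersion attraction between the partners in the gas phase should also stabilise the transition state, the forecaster reasoned.

For the new bonds, the forecaster expected unequal progress. The forecaster reasoned that C8 could approach closely, and that N1 would carry considerable bonding character. C8-N1 should therefore be the more advanced bond. The forecaster expected C7-N2 to hang back. The forecaster reasoned that the ring on C7 would keep N2 at a distance, and that the terminal nitrogen would come in from farther off.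

The coordinates and energies were produced by OrbMol v2, which is a neural network potential. The potential aims to copy ωB97M-V/def2-TZVPD. Energies and geometries both carry a correction from a small network trained on similar steps at the potential's target DFT level. Energies are gas-phase electronic energy, counted from the separated molecules. The reaction as a whole comes to a -74.6 kcal/mol reaction energy between the isolated, relaxed molecules of the two sides. The two molecules have to clear an activation barrier of 19.4 kcal/mol. The blind guess of 20.0 kcal/mol for the barrier lay 0.6 kcal/mol too high. The path was traced from one initial conformer.

Now for the bonds themselves: charges and Wiberg bond orders stem from GFN2-xTB. The new contacts show a C8-N1 bond order of 0.25 at the transition state and a C7-N2 bond order of 0.26. Inside the alkyne unit, the saddle point has a C8-C7 bond order of 2.59. Inside the azide unit, it has an N1-N4 bond order of 1.44 and an N4-N2 bond order of 2.09.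

The finished ring gives the scale for the distances, with C8-N1 of length 1.35 Å at the path's product end and a C7-N2 distance of 1.36 Å in the path's last minimum. The saddle point has a C8-N1 distance of 2.12 Å. The guess of 2.07 Å for C8-N1 lay 0.05 Å too short. The other new contact comes in at a C7-N2 distance of 2.16 Å at the saddle. The guess of 2.23 Å for C7-N2 was 0.07 Å too long.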